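Groups on the reacting atoms first, from the drawing: `CC[C:9](C)=[N+:4]=[N-:5].CO[C:7]#[C:2]C>>CC[C@@:9]1(C)[N:4]=[N:5][C:2](C)=[C:7]1OC`. C9, the carbon end of the diazo unit, carries a methyl and an ethyl group. N4 sits next to it and N5 is the terminal nitrogen. On the triple bond, C7 carries the methoxy group and C2 carries a methyl group. C9-C7 and N5-C2 are the new bonds. C9-N4 drops to a single bond and C7-C2 drops to a double bond. The drawn product is a five-membered ring holding two adjacent nitrogens and a carbon-carbon double bond.

As drawn, from left to right, this step is a 1,3-dipolar cycloaddition of a diazo compound to an alkyne.

Now what the forecaster made of these structures. The forecaster reasoned that C9 would be the nucleophilic end of the dipole. It reasoned that the methoxy oxygen would make C2 the electron-rich end of the triple bond and C7 the relatively electron-poor end. The forecaster judged the pairing of C9 with C7 and N5 with C2 to be acceptable but not strongly favoured. The forecaster reasoned that both partners would be donors and that the frontier-orbital match would be mediocre. The forecaster expected extra cost from the quaternary centre forming at C9 and from the methoxy group on the same new bond. For the overall energy, the forecaster expected a release from two pi bonds traded for two sigma bonds. It thought the methoxy group would stabilise the new carbon-carbon double bond. It thought the quaternary centre and a weak nitrogen-nitrogen double bond would reduce the gain.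

The level is ωB97M-V/def2-TZVP//B3LYP-D3(BJ)/def2-SVP in the gas phase and the energies are given in electronic energy, unless something else is named; a barrier is counted from the complex of the two partners. The calculation starts the ladder with a barrier in electronic energy above the complex of the two partners at ωB97M-V/def2-TZVP//B3LYP-D3(BJ)/def2-SVP in the gas phase that comes to 15.3 kcal/mol. The blind forecast of 23.0 kcal/mol for the barrier in electronic energy above the complex of the two partners at ωB97M-V/def2-TZVP//B3LYP-D3(BJ)/def2-SVP in the gas phase was 7.7 kcal/mol too high.

Up the ladder, one rung at a time. The next rung is a barrier in electronic energy with zero-point energy above the complex of the two partners at ωB97M-V/def2-TZVP//B3LYP-D3(BJ)/def2-SVP in the gas phase that comes to 15.6 kcal/mol. For the smaller basis, going from electronic energy to electronic energy with zero-point energy at B3LYP-D3(BJ)/def2-SVP in the gas phase moves the barrier, counted from the complex of the two partners, by 0.3 kcal/mol, which counts as about the same. The enthalpy of activation is the heat content of the saddle point minus that of the starting structure, meaning electronic energy plus zero-point energy plus the thermal corrections at constant pressure. That rung stands as a barrier in enthalpy above the complex of the two partners at ωB97M-V/def2-TZVP//B3LYP-D3(BJ)/def2-SVP in the gas phase that comes to 14.3 kcal/mol. Then comes a barrier in free energy (harmonic, 1 atm) above the complex of the two partners at ωB97M-V/def2-TZVP//B3LYP-D3(BJ)/def2-SVP in the gas phase that comes to 20.2 kcal/mol. Going from electronic energy to free energy (harmonic, 1 atm) at B3LYP-D3(BJ)/def2-SVP in the gas phase raises the barrier, counted from the complex of the two partners, by 4.9 kcal/mol. Changing the treatment of the soft vibrations brings a barrier in free energy (low modes after Grimme, 1 atm) above the complex of the two partners at ωB97M-V/def2-TZVP//B3LYP-D3(BJ)/def2-SVP in the gas phase that comes to 18.0 kcal/mol. Going from electronic energy to free energy (low modes after Grimme, 1 atm) at B3LYP-D3(BJ)/def2-SVP in the gas phase raises the barrier, counted from the complex of the two partners, by 2.7 kcal/mol. The standard state is the last switch on this ladder. One entry for it is a barrier in free energy (harmonic, 1 M) above the complex of the two partners at ωB97M-V/def2-TZVP//B3LYP-D3(BJ)/def2-SVP in the gas phase that comes to 20.2 kcal/mol. Its partner entry is a barrier in free energy (low modes after Grimme, 1 M) above the complex of the two partners at ωB97M-V/def2-TZVP//B3LYP-D3(BJ)/def2-SVP in the gas phase that comes to 18.0 kcal/mol.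

Now the same geometries under other methods. Keeping the structures of the saddle point and of the minima on both sides as B3LYP-D3(BJ)/def2-SVP gave them, the barrier in electronic energy above the complex of the two partners in the gas phase is 14.3 kcal/mol at B3LYP-D3(BJ)/def2-SVP, 15.3 kcal/mol at B3LYP-D3(BJ)/def2-TZVP, 16.6 kcal/mol at M06-2X/def2-TZVP, 13.5 kcal/mol at PBE0-D3(BJ)/def2-SVP and 15.3 kcal/mol at ωB97M-V/def2-TZVP. Two of these steps are worth writing out. Going from B3LYP-D3(BJ)/def2-SVP to M06-2X/def2-TZVP//B3LYP-D3(BJ)/def2-SVP, in electronic energy in the gas phase, raises the barrier, counted from the complex of the two partners, by 2.3 kcal/mol. Likewise, going from B3LYP-D3(BJ)/def2-SVP to PBE0-D3(BJ)/def2-SVP//B3LYP-D3(BJ)/def2-SVP, in electronic energy in the gas phase, moves the barrier, counted from the complex of the two partners, by 0.8 kcal/mol, which counts as about the same.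

Solvent goes on at the end. Going from the gas phase to a conductor-like polarizable continuum model of acetonitrile at B3LYP-D3(BJ)/def2-SVP, in electronic energy, moves the barrier, counted from the complex of the two partners, by 0.9 kcal/mol, which counts as about the same. Next, going from the gas phase to the SMD (solvation model based on density) continuum model of acetonitrile at B3LYP-D3(BJ)/def2-SVP, in electronic energy, moves the barrier, counted from the complex of the two partners, by 0.6 kcal/mol, which counts as about the same. Going from the gas phase to a conductor-like polarizable continuum model of toluene at B3LYP-D3(BJ)/def2-SVP, in electronic energy, moves the barrier, counted from the complex of the two partners, by 0.5 kcal/mol, which counts as about the same. And going from the gas phase to the SMD (solvation model based on density) continuum model of toluene at B3LYP-D3(BJ)/def2-SVP, in electronic energy, moves the barrier, counted from the complex of the two partners, by 0.2 kcal/mol, which counts as about the same.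

Where the step leads: the ring product. The calculation closes the path with a reaction energy of -63.9 kcal/mol in electronic energy between the minima at the two ends of the path at ωB97M-V/def2-TZVP//B3LYP-D3(BJ)/def2-SVP in the gas phase. Beside it I note a reaction energy of -57.9 kcal/mol in electronic energy between the minima at the two ends of the path at B3LYP-D3(BJ)/def2-SVP in the gas phase. The blind forecast of -52.0 kcal/mol for the reaction energy in electronic energy between the minima at the two ends of the path at ωB97M-V/def2-TZVP//B3LYP-D3(BJ)/def2-SVP in the gas phase was 11.9 kcal/mol too high.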